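`C/[N:7]=[CH:3]\[C:2](=[O:1])[NH:6]O`

Look for the bond to be made and the bond to be broken, N6-N7 and N6-C2, in this reaction: `C/[N:7]=[CH:3]\[C:2](=[O:1])[NH:6]O>>C[N:7]([CH:3]=[C:2]=[O:1])[NH:6]O`. In this step a nitrogen-nitrogen bond forms, a carbon-nitrogen bond breaks, a carbon-carbon single bond becomes a double bond and a carbon-nitrogen double bond becomes a single bond; the steps of its class, steps that start from one molecule, taken from a public data set and computed anew, all share this pattern of bonds between the same elements. In the steps of one class the same bonds change and the same ones share an atom; the members have at most 9 non-hydrogen atoms.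

What are you looking at on the left? One open-chain molecule, a hydroxamic acid whose carbonyl carbon C2 carries O1, the nitrogen N6 and the imine carbon C3. N6 bears a hydrogen and a hydroxyl group. C3 bears one hydrogen and is double-bonded to N7, and N7 carries a methyl group. Where are N6 and N7 in this drawing? They are unbonded, with C2 and C3 standing between them. So N6 has to leave C2 and land on N7, taking its hydrogen and its hydroxyl group along. N6-C2 breaks and N6-N7 forms, while C2-C3 rises to a double bond and C3-N7 drops to a single bond. At the saddle point four of the labelled atoms, N6, C2, C3 and N7, form a ring, and O1 lies outside it. What is new on the right? The C2-C3 double bond makes a ketene, with C2 bearing just C3 and O1, and N7 now bears three single bonds, to the methyl carbon, C3 and N6.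

The geometries come from B3LYP-D3(BJ)/def2-SVP; the barriers, electronic energies in the gas phase, count from the minimum at the reactant end of the path. -0.6 kcal/mol: by so much this step's barrier moves from B3LYP/def2-SVP, 71.8 kcal/mol, to B3LYP-D3(BJ)/def2-SVP, 71.2 kcal/mol. The 67 steps of its class computed alike show -0.4 kcal/mol in the median for that change, eight of ten between -1.0 kcal/mol and 0.0 kcal/mol: this step lies inside that span. The class's median move is small, -0.4 kcal/mol, so it is the allowance that counts; for a next step computed alike expect the barrier at B3LYP-D3(BJ)/def2-SVP within 0.6 kcal/mol of its barrier at B3LYP/def2-SVP plus the class's median: it held in eight of ten or more of these steps. On this step itself the barrier at B3LYP/def2-SVP lies 0.6 kcal/mol from the one at B3LYP-D3(BJ)/def2-SVP; the median added brings it to 71.4 kcal/mol, 0.2 kcal/mol away: within the allowance. This step belongs to the 67 steps counted.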